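Look at what is drawn before any energy. One azide carries a 4-methoxyphenyl group, `COc1ccc(N=[N+]=[N-])cc1`, and the other carries a 4-nitrophenyl group, `[N-]=[N+]=Nc1ccc([N+](=O)[O-])cc1`. Both go onto the same aldehyde, `C=CC=O`. With the reacting atoms numbered, the two reactions are `COc1ccc([N:3]=[N+:6]=[N-:5])cc1.O=C[CH:4]=[CH2:9]>>COc1ccc([N:3]2[N:6]=[N:5][C@H:4](C=O)[CH2:9]2)cc1` and `O=[N+]([O-])c1ccc([N:3]=[N+:6]=[N-:5])cc1.O=C[CH:4]=[CH2:9]>>O=C[C@@H:4]1[N:5]=[N:6][N:3](c2ccc([N+](=O)[O-])cc2)[CH2:9]1`. In each, N3-C9 forms and N5-C4 forms. Along the way C9-C4 drops to a single bond, and N3-N6 drops to a single bond. The product has a ring of five atoms.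

The aryl ring sits directly on N3, a reacting atom. The aldehyde group sits on C4, and C9 is the methylene end. The group that varies stands across the aryl ring from N3: it is on no atom that takes a new bond, and on no atom next to one. It sits further off, with the whole aryl ring in between.

Anyone picking an azide for this reaction wants to know three things. Does a change at that position reach the barrier? Does it reach the new bonds at the transition state? Does it reach the energy at the end of the step?

Energies first. Unless something else is named, an energy here is an electronic energy at ωB97M-V/def2-TZVP on geometries from B3LYP-D3(BJ)/def2-SVP in the gas phase and a barrier is counted from the separated molecules. In the calculation, from the 4-nitrophenyl member to the 4-methoxyphenyl member the barrier in electronic energy above the separated molecules at ωB97M-V/def2-TZVP//B3LYP-D3(BJ)/def2-SVP in the gas phase goes down by 1.1 kcal/mol, from 17.2 kcal/mol to 16.1 kcal/mol.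

Now the transition states. Bond orders are Wiberg bond orders in the IAO basis and charges are IAO charges, at B3LYP-D3(BJ)/def2-SVP. The transition state is early in both members.

The changed group hangs on the ring that sits on N3. The bond to look at next is N3-C9. How long is it in each member? N3-C9 at the transition state of the 4-methoxyphenyl member, 2.02 Å, is shorter than that bond at the transition state of the 4-nitrophenyl member, 2.06 Å.

Then comes N5-C4, at the other end of the azide and beside the aldehyde group. What happens to that distance, and to the charges on the atoms around the new bonds? The two members are about the same in the N5-C4 distance, the charge on N3, the charge on C9 and the charge on C4, all at the transition state.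

Inside each member, the two new bonds can be set against each other. N5-C4 at the transition state of the 4-methoxyphenyl member, 2.25 Å, is longer than N3-C9, 2.02 Å. N5-C4 at the transition state of the 4-nitrophenyl member, 2.25 Å, is longer than N3-C9, 2.06 Å.

One charge remains to read, the one on N5, the terminal nitrogen of the azide. The calculation has a charge of -0.14 e on N5 at the transition state of the 4-methoxyphenyl member beside a charge of -0.12 e on N5 at the transition state of the 4-nitrophenyl member.

Where does the step end for each azide? The reaction energy in electronic energy between the separate, relaxed molecules of the two sides at ωB97M-V/def2-TZVP//B3LYP-D3(BJ)/def2-SVP in the gas phase for the 4-nitrophenyl member, -28.7 kcal/mol, is lower than that for the 4-methoxyphenyl member, -27.6 kcal/mol.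

One further pair of barriers belongs beside the first pair. The barrier in electronic energy above the separated molecules at B3LYP-D3(BJ)/def2-SVP in the gas phase for the 4-nitrophenyl member, 10.9 kcal/mol, and that for the 4-methoxyphenyl member, 10.4 kcal/mol, are about the same.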